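The bonds at stake in `C[C@H](c1c(F)c(F)c(F)c(F)c1F)[CH:7]=[O+:8][BH3-:1]>>C[C@H](c1c(F)c(F)c(F)c(F)c1F)[CH2:7][O:8][BH2:1]` are H1-C7, which has to be made, and B1-H1, which has to be broken. The step drawn here, read from left to right, is a hydride shift from boron to carbon in the Lewis adduct of a borane and a carbonyl compound. The reactant `[BH3-:1][O+:8]=[CH:7][C@H](C)c1c(F)c(F)c(F)c(F)c1F` joins an aldehyde to borane through B1-O8. B1 carries three hydrogen atoms, H1 among them, and has O8 as its fourth neighbour; it bears the formal negative charge. O8 bears the formal positive charge and has two neighbours, B1 and C7, with C7-O8 drawn as a double bond. C7 is the aldehyde carbon: it carries one hydrogen atom and one carbon substituent. That substituent is a stereocentre, which bears a methyl group, a hydrogen atom and a pentafluorophenyl ring, in which five of the six ring carbons each carry a fluorine atom. None of the bonds at the stereocentre changes in this step, and the ring stays as drawn. H1 starts on B1 and ends on C7, two atoms that are linked through O8 and have no direct bond between them as drawn. C7-O8 drops to a single bond. B1-O8 is drawn as a single bond on both sides of the arrow. The product `[BH2:1][O:8][CH2:7][C@H](C)c1c(F)c(F)c(F)c(F)c1F` has the new H1-C7 bond: C7 now bears two hydrogen atoms, O8 has two single bonds, and B1 has three neighbours, two hydrogen atoms and O8, with no formal charge left on either O8 or B1. Counted from the reactant at its lowest located minimum: electronic energies, gas phase, geometries from B3LYP-D3(BJ)/def2-SVP throughout. Between B3LYP/def2-SVP and B3LYP-D3(BJ)/def2-SVP this step's barrier moves by -1.2 kcal/mol: from 16.0 kcal/mol to 14.8 kcal/mol. Its class, 30 steps computed alike, has a median of -1.0 kcal/mol for that change, with eight of ten from -1.8 kcal/mol to -0.7 kcal/mol: this step lies inside that span. What to allow for on a next step of this class computed alike: 0.8 kcal/mol around the barrier at B3LYP/def2-SVP with the class's median added, as in eight of ten or more of these steps. On this step itself 16.0 kcal/mol with the median added gives 15.0 kcal/mol, 0.2 kcal/mol from the 14.8 kcal/mol at B3LYP-D3(BJ)/def2-SVP: within that allowance.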